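How high is the barrier for this step, and what does its transition state look like: `c1c(C)c(-c2cc[n:4]n3c(cnc23)-c2ccccc2)cnc1.[CH3:3][Br:2]>>c1(c(C)ccnc1)-c1c2n([n+:4](cc1)[CH3:3])c(cn2)-c1ccccc1.[Br-:2]`?

The forecaster reasoned that N4 would attack C3 from the rear while bromide leaves. It reasoned that two neutral molecules would turn into a cation and an anion. The forecaster expected the carbon-bromine bond to be stretched at the saddle point for that reason. The forecaster mistakenly thought that the neighbouring bridgehead nitrogen should help N4 slightly through lone-pair repulsion, but that nitrogen's lone pair lies in the aromatic π system, orthogonal to N4's. It also reasoned that the same nitrogen should hurt N4 through inductive withdrawal. The large polarisable framework should absorb positive charge, and that should favour the transition state compared with a small amine.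

The forecaster judged that the phenyl group would flank the approach to N4. It reasoned that this group would hamper the incoming methyl group and the departing bromide. It also thought that the same group might keep the nitrogen-carbon distance somewhat longer than in plain pyridine. For the energy, the forecaster reasoned from the electronic barrier of a simple azine with bromomethane. Joining two molecules should cost further free energy at standard pressure. It concluded that the phenyl penalty should add to this, with polarisability offsetting part of that penalty.

Now let us go through the drawn structures and the calculation, one picture at a time. In the reactants, C3 is bonded to Br2 and N4 is a neutral ring nitrogen. In the products, C3 is bonded to N4, which carries the positive charge, and Br2 is a bromide anion. N4-C3 forms and C3-Br2 breaks in the same step.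

As drawn, the step is an SN2 attack on an alkyl halide by a pyridine-type ring nitrogen.

Begin with the bond that breaks, where the calculation gives C3-Br2 at 1.94 Å in the path's first minimum. Next, look at the new bond in the optimised saddle point, which has N4-C3 measuring 1.85 Å in the transition structure. The forecast of 2.00 Å for N4-C3 turned out 0.15 Å too long. Its product picture has N4-C3 at 1.49 Å at the path's end. Back at the transition state, the bromine side shows a C3-Br2 length of 2.57 Å in the transition structure. On that distance, the forecast of 2.48 Å for C3-Br2 turned out 0.09 Å too short.

Lengths are one description of this picture, and bond orders are another. The charges and the Wiberg bond orders were taken from GFN2-xTB. The same saddle point carries a bond order of 0.47 for N4-C3 at the saddle point and a bond order of 0.45 for C3-Br2. Looking at each molecule as a whole, the substrate has given up charge at the saddle point, and the bromomethane has taken up charge at the transition state.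

That leaves your first question, the energy. The coordinates and energies were computed with a neural network potential named OrbMol v2. For what comes next, gas-phase free energy (298 K and 1 atm, Grimme's treatment of low modes) is meant, counted from the separated molecules, if nothing else is said. The calculation arrives at a barrier that comes to 48.3 kcal/mol. The blind guess of 38.0 kcal/mol for the barrier proved 10.3 kcal/mol too low. The path was followed from one initial conformer. The potential was built to copy ωB97M-V in def2-TZVPD.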